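`Clc1cccc([N:2]=[N+:1]=[N-:4])c1.FC(F)(F)OC[C:8]#[CH:5]`

I need two new bonds: N2-C8 forms and N4-C5 forms. Nothing on the drawing breaks outright. I write the step down: `Clc1cccc([N:2]=[N+:1]=[N-:4])c1.FC(F)(F)OC[C:8]#[CH:5]>>FC(F)(F)OC[c:8]1[n:2](-c2cccc(Cl)c2)[n:1][n:4][cH:5]1`.

As drawn, from left to right, this step is a 1,3-dipolar cycloaddition of an azide to an alkyne.

I read the atoms off. N2 carries the chlorophenyl ring, N1 stands in the middle of the azide, and N4 is its terminal nitrogen. C8 carries the methylene group with its oxygen and trifluoromethyl group. C5 carries a hydrogen. C8-C5 starts as a triple bond and ends as a ring bond. The product has a five-membered ring of three nitrogens and two carbons. That settles the connectivity, and I move on.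

The saddle point and the minima on both sides were optimised at B3LYP-D3(BJ)/def2-SVP. Every other level here is a single point on those structures. So I have three open questions. How high is the saddle point at each level? What is the reaction energy at each level? By how much does each barrier differ from the one at the geometry's own level?

Energies are given in electronic energy at B3LYP-D3(BJ)/def2-SVP in the gas phase and a barrier is counted from the separated molecules, unless something else is named. I begin with the saddle point as optimised, where the calculation gives an 11.5 kcal/mol barrier in electronic energy above the separated molecules at B3LYP-D3(BJ)/def2-SVP in the gas phase. The next single point yields a 21.4 kcal/mol barrier in electronic energy above the separated molecules at M06-2X/def2-TZVP//B3LYP-D3(BJ)/def2-SVP in the gas phase. The remaining one yields a 15.8 kcal/mol barrier in electronic energy above the separated molecules at ωB97X-D/def2-SVP//B3LYP-D3(BJ)/def2-SVP in the gas phase.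

Now I turn to the two ends of the reaction. I start again from the optimised structures, with a reaction energy of -73.1 kcal/mol in electronic energy between the separate, relaxed molecules of the two sides at B3LYP-D3(BJ)/def2-SVP in the gas phase. The next single point brings a reaction energy of -69.2 kcal/mol in electronic energy between the separate, relaxed molecules of the two sides at M06-2X/def2-TZVP//B3LYP-D3(BJ)/def2-SVP in the gas phase. The remaining one brings a reaction energy of -79.8 kcal/mol in electronic energy between the separate, relaxed molecules of the two sides at ωB97X-D/def2-SVP//B3LYP-D3(BJ)/def2-SVP in the gas phase.

Now I set each barrier against the geometry's own level, in the same order.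

Going from B3LYP-D3(BJ)/def2-SVP to M06-2X/def2-TZVP//B3LYP-D3(BJ)/def2-SVP, in electronic energy in the gas phase, raises the barrier, counted from the separated molecules, by 9.9 kcal/mol. Then the second level: going from B3LYP-D3(BJ)/def2-SVP to ωB97X-D/def2-SVP//B3LYP-D3(BJ)/def2-SVP, in electronic energy in the gas phase, raises the barrier, counted from the separated molecules, by 4.3 kcal/mol.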